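What can be read off the drawing before any energy is asked for? The phenyl member starts from `[BH3-:3][NH2+:6]c1ccccc1`, the 3-fluorophenyl member from `[BH3-:3][NH2+:6]c1cccc(F)c1`, and both meet the imine `C/[CH:9]=[N:1]/C`. In each amine-borane, N6 bears the aryl ring, B3, H6 and a second hydrogen; B3 bears H3 and two other hydrogens. On the imine, C9 and N1 each carry a methyl group. Written with labels, the step for the phenyl member is `c1ccc([NH2+:6][BH3-:3])cc1.C/[CH:9]=[N:1]/C>>c1ccc([NH:6][BH2:3])cc1.C[CH2:9][NH:1]C`: H6-N1 and H3-C9 form, H6-N6 and B3-H3 break.

The one change is a fluorine on the ring, meta to the carbon that bears N6. It stands on no atom that gains or loses a bond, and on no neighbour of one.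

What might a group at that position do? The forecaster reasoned that a meta fluorine would act by induction and would draw electron density away from N6. The forecaster expected N6 to hold H6 less tightly, and that should ease the proton transfer. The forecaster also expected the hydrogens on B3 to be less hydridic, and that should make the hydride transfer slightly harder. The forecaster judged that the two effects would largely cancel, so it expected the two barriers to sit close together.

The level is ωB97M-V/def2-TZVP//B3LYP-D3(BJ)/def2-SVP in the gas phase and the energies are given in electronic energy, unless something else is named; a barrier is counted from the separated molecules. The blind forecast that the two barriers would come out about the same does not hold: the barrier in electronic energy above the separated molecules at ωB97M-V/def2-TZVP//B3LYP-D3(BJ)/def2-SVP in the gas phase for the 3-fluorophenyl member, 8.5 kcal/mol, is lower than that for the phenyl member, 10.2 kcal/mol.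

How far apart do the two barriers lie? The barrier in electronic energy above the separated molecules at ωB97M-V/def2-TZVP//B3LYP-D3(BJ)/def2-SVP in the gas phase of the 3-fluorophenyl member lies 1.7 kcal/mol below that of the phenyl member. On the size of that gap, the blind forecast of 0.6 kcal/mol for the gap between the two barriers in electronic energy above the separated molecules at ωB97M-V/def2-TZVP//B3LYP-D3(BJ)/def2-SVP in the gas phase came out 1.1 kcal/mol too small. How does the method used for the geometries place the two members? The barrier in electronic energy above the separated molecules at B3LYP-D3(BJ)/def2-SVP in the gas phase for the 3-fluorophenyl member, 1.3 kcal/mol, is lower than that for the phenyl member, 2.6 kcal/mol.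

What has to be known now is how far each bond has come in each member. By bond order is meant the Wiberg bond order in the IAO basis, at B3LYP-D3(BJ)/def2-SVP. The altered ring is attached to N6. The bond to ask about next is H6-N6, the one that breaks at that nitrogen. H6-N6 at the transition state of the phenyl member, 1.55 Å, is shorter than that bond at the transition state of the 3-fluorophenyl member, 1.61 Å. What of the hydrogen on its way to the imine carbon? H3-C9 at the transition state of the phenyl member, 2.07 Å, is shorter than that bond at the transition state of the 3-fluorophenyl member, 2.12 Å. That leaves H6-N1, B3-H3 and how evenly the four bonds change. The two members are about the same in the H6-N1 distance, the B3-H3 distance, the mean share of their change in bond order that the four forming and breaking bonds have made and the synchronicity, all at the transition state.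

How do the bonds stand against one another within each member? H6-N6 and H6-N1 are about equally far along at the transition state of the phenyl member, and at the transition state of the phenyl member, B3-H3 and H3-C9 are about equally far along. H6-N1 is further along than H3-C9 at the transition state of the phenyl member. For the other member, at the transition state of the 3-fluorophenyl member, H6-N6 and H6-N1 are about equally far along, and B3-H3 and H3-C9 are about equally far along at the transition state of the 3-fluorophenyl member. At the transition state of the 3-fluorophenyl member, H6-N1 is further along than H3-C9.

Where does the step end? The phenyl member comes to a reaction energy for the phenyl member of -28.9 kcal/mol in electronic energy between the separate, relaxed molecules of the two sides at ωB97M-V/def2-TZVP//B3LYP-D3(BJ)/def2-SVP in the gas phase. The 3-fluorophenyl member comes to a reaction energy for the 3-fluorophenyl member of -29.9 kcal/mol in electronic energy between the separate, relaxed molecules of the two sides at ωB97M-V/def2-TZVP//B3LYP-D3(BJ)/def2-SVP in the gas phase.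

Does the H6-N6 distance at the transition state go along with the barrier in this pair? In this pair the lower barrier in electronic energy above the separated molecules at ωB97M-V/def2-TZVP//B3LYP-D3(BJ)/def2-SVP in the gas phase goes with the longer H6-N6 distance at the transition state.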